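`C/[C:2](=[N:7]\C1CC1)[N-:5][N+:8]#[C:4]c1ccc(Br)cc1`

The two structures differ in one group, the one on C4: a 4-bromophenyl group in `C/[C:2](=[N:7]\C1CC1)[N-:5][N+:8]#[C:4]c1ccc(Br)cc1` and a cyclopropyl group in `C/[C:2](=[N:7]\C1CC1)[N-:5][N+:8]#[C:4]C1CC1`. Everything else is drawn alike, down to the methyl group on C2 and the cyclopropyl group on N7. The step, drawn for the 4-bromophenyl member, is `C/[C:2](=[N:7]\C1CC1)[N-:5][N+:8]#[C:4]c1ccc(Br)cc1>>C[c:2]1[n:7](C2CC2)[c:4](-c2ccc(Br)cc2)[n:8][n:5]1`.

The one bond drawn as forming is C4-N7: the nitrogen that carries the cyclopropyl group bonds to the carbon at the other end of the chain. As this bond closes, C2-N7 drops to a single bond, C4-N8 drops from a triple to a double bond and N5-C2 rises to a double bond. The product is a ring of five atoms, `C[c:2]1[n:5][n:8][c:4](-c2ccc(Br)cc2)[n:7]1C1CC1`. The varied group stands directly on C4, an atom that gains a bond.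

This placement raises three questions. What does exchanging the group do to the barrier? How long is the forming bond in each transition state? Where does each step end?

What follows is electronic energy at ωB97M-V/def2-TZVP on geometries from B3LYP-D3(BJ)/def2-SVP in the gas phase, with each barrier counted from the reactant at its lowest located minimum, wherever nothing else is named. Taking the members in turn, going from the cyclopropyl member to the 4-bromophenyl member raises the barrier in electronic energy above the reactant at its lowest located minimum at ωB97M-V/def2-TZVP//B3LYP-D3(BJ)/def2-SVP in the gas phase by 1.5 kcal/mol, from 2.8 kcal/mol to 4.3 kcal/mol.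

Next come the two transition states and their places on the path. The bond orders are of Wiberg's kind, in the IAO basis, at B3LYP-D3(BJ)/def2-SVP. As for position, the transition state is early in both members. The bond to inspect in both structures is C4-N7, with the varied group attached at its carbon end. At this forming bond, C4-N7 at the transition state of the 4-bromophenyl member, 2.43 Å, is shorter than that bond at the transition state of the cyclopropyl member, 2.47 Å.

Both steps end at the closed ring. For that end point, the reaction energy in electronic energy between the reactant and the product, each at its lowest located minimum at ωB97M-V/def2-TZVP//B3LYP-D3(BJ)/def2-SVP in the gas phase for the cyclopropyl member, -63.2 kcal/mol, and that for the 4-bromophenyl member, -62.7 kcal/mol, are about the same.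

One further question concerns the energies from the geometry optimisations themselves: what do they give for the two barriers? The barrier in electronic energy above the reactant at its lowest located minimum at B3LYP-D3(BJ)/def2-SVP in the gas phase for the cyclopropyl member, 4.5 kcal/mol, and that for the 4-bromophenyl member, 5.0 kcal/mol, are about the same.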